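I start with the ring in which the bonds change, and for that I need the step drawn out: `CC(=O)O/[CH:1]=[CH:9]/[CH:8]=[CH:5]/C.FC(F)[CH:6]=[O:7]>>CC(=O)O[C@@H:1]1[CH:9]=[CH:8][C@H:5](C)[O:7][C@@H:6]1C(F)F`. At the saddle point the reacting atoms form a ring of six: C1, C9, C8, C5, O7 and C6. I walk around it. C1 carries the acetyloxy group. C5 carries a methyl group. C6 is the carbonyl carbon of the aldehyde. It carries the difluoromethyl group, and O7 is its oxygen. Two bonds must form: C1-C6 and C5-O7. C9-C8 rises to a double bond. C1-C9 drops to a single bond. C8-C5 drops to a single bond. C6-O7 drops to a single bond.

The step drawn here, read from left to right, is a hetero-Diels-Alder reaction of a diene with a heterodienophile.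

The saddle point is endo, with the difluoromethyl group as reference group. I locate it at B3LYP-D3(BJ)/def2-SVP. The saddle point and the minima on both sides were optimised there. Every other level is a single point on those structures. I have two questions. How high is this barrier at each level? How far does each number lie from that of the optimising level?

Unless the sentence names something else, read every energy as electronic energy at B3LYP-D3(BJ)/def2-SVP in the gas phase and every barrier as measured from the separated molecules. My reference number is a 9.7 kcal/mol barrier above the separated molecules, in electronic energy at B3LYP-D3(BJ)/def2-SVP in the gas phase.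

Now the single points, one functional after another. The first of them gives a 19.3 kcal/mol barrier above the separated molecules, in electronic energy at B3LYP/6-31G(d)//B3LYP-D3(BJ)/def2-SVP in the gas phase. Next comes an 8.4 kcal/mol barrier above the separated molecules, in electronic energy at PBE0-D3(BJ)/def2-SVP//B3LYP-D3(BJ)/def2-SVP in the gas phase. Then I reach a 16.7 kcal/mol barrier above the separated molecules, in electronic energy at ωB97M-V/def2-TZVP//B3LYP-D3(BJ)/def2-SVP in the gas phase. The row closes with a 19.6 kcal/mol barrier above the separated molecules, in electronic energy at ωB97X-D/def2-TZVP//B3LYP-D3(BJ)/def2-SVP in the gas phase.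

Now the reaction energies, in the same order of levels. The optimising level gives a reaction energy that comes to -30.4 kcal/mol between the separate, relaxed molecules of the two sides, in electronic energy at B3LYP-D3(BJ)/def2-SVP in the gas phase. The first single point gives a reaction energy that comes to -20.9 kcal/mol between the separate, relaxed molecules of the two sides, in electronic energy at B3LYP/6-31G(d)//B3LYP-D3(BJ)/def2-SVP in the gas phase. Next comes a reaction energy that comes to -37.6 kcal/mol between the separate, relaxed molecules of the two sides, in electronic energy at PBE0-D3(BJ)/def2-SVP//B3LYP-D3(BJ)/def2-SVP in the gas phase. Then I reach a reaction energy that comes to -30.0 kcal/mol between the separate, relaxed molecules of the two sides, in electronic energy at ωB97M-V/def2-TZVP//B3LYP-D3(BJ)/def2-SVP in the gas phase. The row closes with a reaction energy that comes to -26.2 kcal/mol between the separate, relaxed molecules of the two sides, in electronic energy at ωB97X-D/def2-TZVP//B3LYP-D3(BJ)/def2-SVP in the gas phase.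

Back to the barrier. I set each single point against the optimising level, in the same order. I begin with the first: from B3LYP-D3(BJ)/def2-SVP to B3LYP/6-31G(d)//B3LYP-D3(BJ)/def2-SVP the barrier, counted from the separated molecules, rises by 9.6 kcal/mol; both barriers are in electronic energy in the gas phase. On to the second: from B3LYP-D3(BJ)/def2-SVP to PBE0-D3(BJ)/def2-SVP//B3LYP-D3(BJ)/def2-SVP the barrier, counted from the separated molecules, falls by 1.3 kcal/mol; both barriers are in electronic energy in the gas phase. Now the third: from B3LYP-D3(BJ)/def2-SVP to ωB97M-V/def2-TZVP//B3LYP-D3(BJ)/def2-SVP the barrier, counted from the separated molecules, rises by 7.0 kcal/mol; both barriers are in electronic energy in the gas phase. And the fourth: from B3LYP-D3(BJ)/def2-SVP to ωB97X-D/def2-TZVP//B3LYP-D3(BJ)/def2-SVP the barrier, counted from the separated molecules, rises by 9.9 kcal/mol; both barriers are in electronic energy in the gas phase.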